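`CO[CH:2]=[C:6]=O.CC(C)[C:3](C)=[C:5]=O`

The bonds that have to be made and broken between C2, C3, C5 and C6 are read from the labelled reaction `CO[CH:2]=[C:6]=O.CC(C)[C:3](C)=[C:5]=O>>CO[C@H:2]1[C:6](=O)[C@:3](C)(C(C)C)[C:5]1=O`. The step drawn here, read from left to right, is a [2+2] cycloaddition of two ketenes to a cyclobutane-1,3-dione. Two bonds form, C2-C5 and C6-C3, and no bond breaks outright. C2-C6 drops to a single bond, and C3-C5 drops to a single bond.

The methoxy-bearing ketene, `CO[CH:2]=[C:6]=O`, has a chain of three cumulated atoms: C2, C6 and the oxygen on C6. Its terminal carbon, C2, carries one hydrogen and a methoxy group, which is attached through its oxygen. C6 is the carbonyl carbon of this ketene and carries no substituent. The other ketene, `C[C:3](=[C:5]=O)C(C)C`, has the same cumulated chain, here with C3 and C5. C3 carries a methyl group and an isopropyl group and has no hydrogen, and C5 is the carbonyl carbon.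

The new bonds join unlike positions of the two ketenes. C2-C5 links the substituted carbon of the methoxy-bearing ketene to the carbonyl carbon of its partner, and C6-C3 links the carbonyl carbon of the methoxy-bearing ketene to the substituted carbon of its partner. The oxygens on C5 and C6 stay doubly bonded to those carbons on both sides of the arrow.

What is new in the product, `CO[C@H:2]1[C:6](=O)[C@:3](C)(C(C)C)[C:5]1=O`, is a ring of four carbon atoms. In that ring, C5 and C6 are ketone carbons lying opposite each other, and C2 and C3 are drawn as stereocentres, with C3 now quaternary.

Both barriers are electronic energies in the gas phase, counted from the separated molecules, on geometries from B3LYP-D3(BJ)/def2-SVP. This step's barrier reads 12.9 kcal/mol at B3LYP-D3(BJ)/def2-SVP and 16.9 kcal/mol at B3LYP-D3(BJ)/def2-TZVP, a move by +4.0 kcal/mol. For that change the class's median is +3.0 kcal/mol over 99 steps computed alike; eight of ten lie between +1.7 kcal/mol and +4.0 kcal/mol; this step lies at the upper edge of that span. What to allow for on a next step of this class computed alike: 1.3 kcal/mol around the barrier at B3LYP-D3(BJ)/def2-SVP with the class's median added, as in eight of ten or more of these steps. For this step the sum is 15.9 kcal/mol and the barrier at B3LYP-D3(BJ)/def2-TZVP 16.9 kcal/mol: 1.0 kcal/mol apart, within the allowance; taken as it is, the barrier at B3LYP-D3(BJ)/def2-SVP misses that at B3LYP-D3(BJ)/def2-TZVP by 4.0 kcal/mol; this step is one of the 99 steps counted.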